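How high is the barrier on this step? Turn first to the drawing: `[Au+:1]<-1(<-[P:2](C)(C)C)<-[C:5](c2cc(N3CCC(CC3)C)c(cc2[NH2:3])C(c2c(Cl)cc(cc2)Cl)=O)#[C:4]1C>>[Au:1](<-[P:2](C)(C)C)[C:5]1=[C:4]([NH2+:3]c2c1cc(N1CCC(CC1)C)c(c2)C(c1c(cc(cc1)Cl)Cl)=O)C`. The step is the closure of a five-membered ring by a neighbouring heteroatom on a gold-bound alkyne. What sits on the metal? The ligands on Au1 at the start include trimethylphosphine, and Au1 also holds the alkyne through C4 and C5. C4 carries a methyl group, while C5 is bonded to a benzene ring. That ring also bears the amino nitrogen N3 on the neighbouring carbon, a methylpiperidine ring and a dichlorobenzoyl group. The complex bears a single positive charge overall, with no counterion. The source of both geometries and energies is OrbMol v2 (a neural network potential). As the drawing has it, C4-N3 forms while Au1-C4 breaks.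

The forecaster had the structures, the type of step, the method and a remark on the start, and no number. The forecaster took the trimethylphosphine for a strong donor that left the cationic metal a moderately soft acceptor, ready to slip from its side-on hold over C4 and C5 to a terminal hold on C5 as N3 attacked. It placed the saddle point well along that slip, with the contact between Au1 and C4 already much stretched. It judged the closure endo, with both alkyne carbons ending up in the new ring, and reasoned that N3 had to reach C4 across a rigid aromatic frame, which forced the alkyne to bend before overlap became good and kept the forming bond long at the transition state. The ring amino group para to N3 was taken to make this weakly basic nitrogen a better nucleophile, the aroyl group para to the alkyne-bearing carbon to make the bound alkyne more electrophilic, and the methyl on C4 to add some hindrance while stabilising positive charge there. Together these led the forecaster to expect a modest barrier. It reasoned that the product gained a carbon-nitrogen sigma bond and a strong vinyl-metal bond, but that N3 lost conjugation with the arene and carried an unrelieved ammonium charge with no base to help in the gas phase, and it expected only mild exothermicity.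

Now turn to the calculation. OrbMol v2 aims to copy ωB97M-V/def2-TZVPD, and a small network trained at that level on similar steps corrected the electronic energies. The electronic energies hold no zero-point energy. The measure is gas-phase electronic energy, from the starting minimum. The step faces a 10.5 kcal/mol barrier. The barrier rests on a single starting conformer. The forecast of 14.0 kcal/mol for the barrier turned out 3.5 kcal/mol too high. The step ends 13.0 kcal/mol below its start. On the end minus the start the forecaster offered -6.0 kcal/mol, which is 7.0 kcal/mol too high.

What happens at the forming bond? C4-N3 passes from 2.37 Å at the transition state to 1.52 Å after the step. The guess for C4-N3 in the transition structure, 2.05 Å, ended up 0.32 Å too short. And at the breaking bond? Au1-C4 is 2.29 Å before the step, 2.73 Å in the transition structure and 3.06 Å after the step. For Au1-C4 at the saddle point the guess came to 2.70 Å, 0.03 Å too short. How does the metal move on the alkyne? Au1-C5 is 2.30 Å before the step, 2.11 Å in the transition state and 2.07 Å after the step. The angle Au1-C5-C4 is 74° before the step, 106° in the transition state and 127° after the step. What of the alkyne itself? At the transition state C5-C4 measures 1.25 Å; it is 1.23 Å before the step and 1.33 Å after the step. And the phosphine? Au1-P2 measures 2.30 Å in the transition structure, against 2.29 Å before the step and 2.31 Å after the step. At the transition state the angle P2-Au1-C5 is 174°, after the step 179°.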